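Question: how does the reaction `[H]/[N:1]=[CH:8]/C.N=[C:7]=[CH:5][CH3:9]>>[H]/N=[C:7](/[CH:5]=[CH2:9])[CH:8](C)[NH2:1]` run along its path, where does its transition state lie, and how high is its barrier?

Two bonds have to be made and one has to be broken. C8-C7 forms, joining the two molecules. N1-H9 forms, and C9-H9 breaks, so that the hydrogen H9 passes from the methyl carbon C9 to the imine nitrogen N1. The partners are `[H]/[N:1]=[CH:8]/C`, which carries N1 and C8, and `N=[C:7]=[CH:5][CH3:9]`, which carries C7, C5, C9 and H9. The product is `[H]/N=[C:7](/[CH:5]=[CH2:9])[CH:8](C)[NH2:1]`.

The drawn structures show what goes along with these three changes. C8-N1 drops to a single bond. C7-C5 drops to a single bond. C5-C9 rises to a double bond. The atoms N1, C8, C7, C5, C9 and H9 close a ring of six in the transition state, and every one of the six changing bonds is an edge of that ring.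

Three things are open. Is there one stage or are there several? Where on the path does the transition state stand? How far has each of the three bonds come at that place?

Two conventions are needed to follow the path. On the energies, barriers are counted from the complex of the two partners; unless something else is named they are given in electronic energy, in the gas phase, at B3LYP-D3(BJ)/def2-SVP. On the bonds, the bond orders are of Wiberg's kind, in the IAO basis and the charges are IAO charges.

At the reactant end the things to look at are the distance from C8 to C7 and the position of H9 between C9 and N1: at 1% of the stretch of the path in which the bonds change the electronic energy at B3LYP-D3(BJ)/def2-SVP in the gas phase is 11.0 kcal/mol above the complex of the two partners, with C8-C7 at 2.65 Å (bond order 0.03), N1-H9 at 1.86 Å (0.07), C9-H9 at 1.13 Å (0.87).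

On the shape of the profile, the calculation gives that the path has a single stage. As for the top, the transition state comes at 39% of the stretch of the path in which the bonds change. There the position of H9 between its two neighbours is again the thing to watch, and the calculation finds that at 39% of the stretch of the path in which the bonds change the electronic energy at B3LYP-D3(BJ)/def2-SVP in the gas phase is 33.3 kcal/mol above the complex of the two partners, with C8-C7 at 2.34 Å (bond order 0.29), N1-H9 at 1.25 Å (0.52), C9-H9 at 1.43 Å (0.39). By the measure of bond change, judged by how far the bond changes have come, the transition state is central.

How do the three bonds compare at the top? For the two bonds to hydrogen, at the transition state, C9-H9 and N1-H9 are about equally far along. For the carbon-carbon bond against the new bond to nitrogen, at the transition state, N1-H9 is further along than C8-C7. The midpoints of change can be given as well: C9-H9 reaches half of its change at 37% of the stretch of the path in which the bonds change, and N1-H9 reaches half of its change at 38% of that stretch. For the bond that joins the partners, C8-C7 reaches half of its change at 52% of that stretch.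

Toward the product end the distance from C8 to C7 is what remains to be looked at: at 74% of the stretch of the path in which the bonds change the electronic energy at B3LYP-D3(BJ)/def2-SVP in the gas phase is 13.5 kcal/mol above the complex of the two partners, with C8-C7 at 2.00 Å (bond order 0.68), N1-H9 at 1.02 Å (0.87), C9-H9 at 1.99 Å (0.04).

How high is the barrier? The calculation gives a 33.3 kcal/mol barrier in electronic energy above the complex of the two partners at B3LYP-D3(BJ)/def2-SVP in the gas phase. On the same geometries, the second calculation gives a 41.9 kcal/mol barrier in electronic energy above the complex of the two partners at ωB97M-V/def2-TZVP//B3LYP-D3(BJ)/def2-SVP in the gas phase.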